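Start with what sits on the reacting atoms, as you can read it off the drawing: `N#CC[C@@H:3]1[C:5](=O)[CH:8]=[C:4]1Cl>>N#CC/[CH:3]=[C:4](/Cl)[CH:8]=[C:5]=O`. As drawn, from left to right, this step is an electrocyclic ring opening of a cyclobutenone to a vinylketene.

What do you see on the left? You see a four-membered ring of carbons, running C3, C5, C8, C4 and back to C3. Now take its atoms in turn. C3 is the one saturated ring carbon and a stereocentre as drawn: it carries one hydrogen and a methylene group, and that methylene carries the cyano group. C5 is the carbonyl carbon, with its oxygen outside the ring. C8 carries one hydrogen, and C4 carries the chlorine. The ring's double bond joins C8 and C4. So C3 has the carbonyl carbon on one side and the chlorine-bearing carbon on the other.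

Which bond breaks? C5-C3 breaks, the ring bond between the carbonyl carbon and the carbon with the side chain. What happens to the other bonds of the ring? C8-C4 drops to a single bond. C5-C8 rises to a double bond, and C4-C3 rises to a double bond. Count the drawn changes and you find one bond broken and none newly made between atoms that were apart.

What stands on the right, then? An open chain with two new features: a ketene end, where C5 bears its oxygen and a double bond to C8, and a new double bond from C3 to C4. C3 now bears its hydrogen and the cyanomethyl chain as an alkene carbon, C4 bears the chlorine, and C8 bears its hydrogen.

Barriers from the reactant at its lowest located minimum, in electronic energy, in the gas phase, on geometries optimised at B3LYP-D3(BJ)/def2-SVP. 26.4 kcal/mol at B3LYP-D3(BJ)/def2-SVP, 29.3 kcal/mol at ωB97M-V/def2-TZVP: this step's barrier moves by +2.9 kcal/mol between the two. Of its class 578 steps are computed alike: for them that move has a median of +3.4 kcal/mol, and eight of ten lie between +2.4 kcal/mol and +4.4 kcal/mol: this step lies inside that span. The barrier at B3LYP-D3(BJ)/def2-SVP with the class's median added came within 1.0 kcal/mol of the barrier at ωB97M-V/def2-TZVP in eight of ten or more of these steps: allow for as much on a next step of the class. Tried on this step: 29.8 kcal/mol expected, 29.3 kcal/mol found at ωB97M-V/def2-TZVP: off by 0.5 kcal/mol, inside the allowance.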